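Start with what sits on the reacting atoms in `C[c:5]1o[c:8](C)[cH:6][cH:9]1.CCOC[CH:7]=[O:4]>>CCOC[C@H:7]1[C@@:5]2(C)O[C@:8](C)([CH:6]=[CH:9]2)[O:4]1`. C5 and C8 are the two ring carbons bonded to the ring oxygen, and each of them carries a methyl group. Next to them stand C9 and C6, each with one hydrogen. C7 is the aldehyde carbon: it holds a hydrogen and an ethoxymethyl group, and it is double-bonded to O4. What changes? Look at the product: C5-C7 and C8-O4 are new bonds, C7-O4 drops to a single bond, and C9-C6 rises to a double bond. The step drawn here, read from left to right, is a hetero-Diels-Alder reaction of a diene with a heterodienophile. At the transition state the reacting atoms form a ring of six atoms, and the arrangement is exo.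

So what do you quote as the barrier of this one saddle point? And how far does that number move with the kind of energy, the level and the medium? You need a convention to begin: unless something else is named, barriers are counted from the separated molecules and given in electronic energy, in the gas phase, at ωB97M-V/def2-TZVP//B3LYP-D3(BJ)/def2-SVP. On that footing the saddle point stands at a 22.2 kcal/mol barrier in electronic energy above the separated molecules at ωB97M-V/def2-TZVP//B3LYP-D3(BJ)/def2-SVP in the gas phase.

Now change the kind of energy, one move at a time. Take in the zero-point energy and you have a 24.5 kcal/mol barrier in electronic energy with zero-point energy above the separated molecules at ωB97M-V/def2-TZVP//B3LYP-D3(BJ)/def2-SVP in the gas phase. Enthalpy comes next, with a 23.4 kcal/mol barrier in enthalpy above the separated molecules at ωB97M-V/def2-TZVP//B3LYP-D3(BJ)/def2-SVP in the gas phase. And free energy? The calculation arrives at a 38.2 kcal/mol barrier in free energy (harmonic, 1 atm) above the separated molecules at ωB97M-V/def2-TZVP//B3LYP-D3(BJ)/def2-SVP in the gas phase.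

What about the soft vibrations? The treatment after Grimme places the entropy of each vibration between that of a harmonic oscillator and that of a free rotor, the softer the vibration the closer to the rotor, while zero-point energy and enthalpy stay harmonic. That treatment yields a 38.6 kcal/mol barrier in free energy (low modes after Grimme, 1 atm) above the separated molecules at ωB97M-V/def2-TZVP//B3LYP-D3(BJ)/def2-SVP in the gas phase. Now change the standard state. The harmonic treatment then yields a 36.3 kcal/mol barrier in free energy (harmonic, 1 M) above the separated molecules at ωB97M-V/def2-TZVP//B3LYP-D3(BJ)/def2-SVP in the gas phase. With the low modes treated after Grimme you read a 36.8 kcal/mol barrier in free energy (low modes after Grimme, 1 M) above the separated molecules at ωB97M-V/def2-TZVP//B3LYP-D3(BJ)/def2-SVP in the gas phase.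

Next, keep the geometries and change the level. On the geometries optimised at B3LYP-D3(BJ)/def2-SVP, the saddle point's and those of the minima on both sides, the barrier in electronic energy above the separated molecules in the gas phase comes to 19.7 kcal/mol at B3LYP-D3(BJ)/def2-SVP, 28.0 kcal/mol at B3LYP/6-31G(d), 24.7 kcal/mol at B3LYP-D3(BJ)/def2-TZVP, 23.7 kcal/mol at ωB97X-D/6-311+G(d,p) and 22.2 kcal/mol at ωB97M-V/def2-TZVP. How do those values stand against the level of the geometry itself? Take them one at a time. First, with B3LYP-D3(BJ)/def2-SVP as the reference, B3LYP/6-31G(d)//B3LYP-D3(BJ)/def2-SVP gives a barrier, counted from the separated molecules, that is 8.3 kcal/mol higher, in electronic energy in the gas phase. Then, with B3LYP-D3(BJ)/def2-SVP as the reference, B3LYP-D3(BJ)/def2-TZVP//B3LYP-D3(BJ)/def2-SVP gives a barrier, counted from the separated molecules, that is 5.0 kcal/mol higher, in electronic energy in the gas phase. And finally, with B3LYP-D3(BJ)/def2-SVP as the reference, ωB97X-D/6-311+G(d,p)//B3LYP-D3(BJ)/def2-SVP gives a barrier, counted from the separated molecules, that is 4.0 kcal/mol higher, in electronic energy in the gas phase.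

What do the continuum media do? The barrier, counted from the separated molecules, moves by 0.4 kcal/mol on the way from the gas phase into a conductor-like polarizable continuum model of acetonitrile, at B3LYP-D3(BJ)/def2-SVP, in electronic energy: the two values count as about the same. Beside that, the barrier, counted from the separated molecules, rises by 1.2 kcal/mol on the way from the gas phase into the SMD (solvation model based on density) continuum model of acetonitrile, at B3LYP-D3(BJ)/def2-SVP, in electronic energy. Turn to the second solvent. The barrier, counted from the separated molecules, moves by 0.2 kcal/mol on the way from the gas phase into a conductor-like polarizable continuum model of toluene, at B3LYP-D3(BJ)/def2-SVP, in electronic energy: the two values count as about the same. Beside that, the barrier, counted from the separated molecules, rises by 1.3 kcal/mol on the way from the gas phase into the SMD (solvation model based on density) continuum model of toluene, at B3LYP-D3(BJ)/def2-SVP, in electronic energy.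

Where does the step lead? The path ends with a 10.0 kcal/mol reaction energy in electronic energy between the minima at the two ends of the path at B3LYP-D3(BJ)/def2-SVP in the gas phase. The calculation also finds a 2.9 kcal/mol reaction energy in electronic energy between the minima at the two ends of the path at ωB97M-V/def2-TZVP//B3LYP-D3(BJ)/def2-SVP in the gas phase.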